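Look at the bonds that have to be made and broken in this step: `c1(cnc(nc1)N1CC(C1)NC(c1sc2nn[c:9](c(C)c2c1N)[O-:4])=O)C(F)(F)F.C[CH2:3][Br:7]>>n1n[c:9](c(C)c2c1sc(c2N)C(NC1CN(C1)c1ncc(C(F)(F)F)cn1)=O)[O:4][CH2:3]C.[Br-:7]`. O4-C3 forms, and C3-Br7 breaks. Now, what sits around the reacting atoms? The substrate holds a six-membered ring with two adjacent nitrogen atoms, fused to a five-membered ring that holds sulfur. O4 carries the formal negative charge and sits on C9, a ring carbon flanked by one of those nitrogens and by the carbon that bears a methyl group. The bromoethane offers C3, a methylene carbon that bears a methyl group and Br7. In the product, O4 is bonded to both C9 and C3, and Br7 stands apart as bromide. As drawn, the step is an SN2 attack on an alkyl halide by an aryloxide.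

So you have some open questions. How close are O4 and C3 at the saddle point, how much of the C3-Br7 bond remains there, and what angle do the three atoms make? To begin, the calculation shows C3-Br7 of length 1.98 Å at the reactant end of the path. The saddle point shows O4-C3 measuring 2.05 Å and C3-Br7 at 2.47 Å at the saddle, and you find O4-C3-Br7 at 163° in the transition structure. For comparison, the calculation gives O4-C3 measuring 1.44 Å at the product end of the path.

How far have these bonds changed at the saddle point? Here charges and Wiberg bond orders were taken from GFN2-xTB. The transition state has a bond order of 0.31 for O4-C3 at the transition state and a bond order of 0.51 for C3-Br7. And what about the link between the ring and the oxygen? You read a bond order of 1.38 for C9-O4. Which partner supplies the electrons? The substrate has given up charge at the saddle point, and the bromoethane has taken up charge at the transition state.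

That leaves one question: how high is this step? The origin of the energies and structures is a neural network potential, OrbMol v2. Now, barriers count from the two partners' complex, as gas-phase electronic energy, unless said otherwise. For this step the computation shows a barrier of 15.6 kcal/mol. The path was followed from a single initial conformer. The potential was trained to match ωB97M-V with def2-TZVPD.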